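Start with the bonds, and with the step as drawn: `CC[C:1]#[N+:8][N-:3][CH:6]=[CH2:7]>>CC[C:1]1=[N:8][N:3]=[CH:6][CH2:7]1`. One bond forms, C1-C7, and it closes the ring. N3-C6 rises to a double bond, C6-C7 drops to a single bond, and C1-N8 goes from a triple to a double bond as drawn. The product carries a five-membered ring with an ethyl group on it. As drawn, from left to right, this step is a 1,5-electrocyclisation of an N-vinyl nitrile imine.

What does this ring closure cost you? How high is the saddle point between these two structures, and does that height stay put when you change the kind of energy you quote? Those are the open questions, and you can take them one at a time.

Fix the convention for the numbers: what follows is electronic energy at ωB97M-V/def2-TZVP on geometries from B3LYP-D3(BJ)/def2-SVP in the gas phase wherever nothing else is named, with each barrier counted from the reactant at its lowest located minimum. The calculation places the saddle point at a barrier of 13.3 kcal/mol in electronic energy above the reactant at its lowest located minimum at ωB97M-V/def2-TZVP//B3LYP-D3(BJ)/def2-SVP in the gas phase.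

Now give the molecule its zero-point vibrations. With them you read a barrier of 12.7 kcal/mol in electronic energy with zero-point energy above the reactant at its lowest located minimum at ωB97M-V/def2-TZVP//B3LYP-D3(BJ)/def2-SVP in the gas phase. Going from electronic energy to electronic energy with zero-point energy at B3LYP-D3(BJ)/def2-SVP in the gas phase moves the barrier, counted from the reactant at its lowest located minimum, by 0.6 kcal/mol, which counts as about the same.

And enthalpy? For that kind of energy the step has a barrier of 12.0 kcal/mol in enthalpy above the reactant at its lowest located minimum at ωB97M-V/def2-TZVP//B3LYP-D3(BJ)/def2-SVP in the gas phase. Going from electronic energy to enthalpy at B3LYP-D3(BJ)/def2-SVP in the gas phase lowers the barrier, counted from the reactant at its lowest located minimum, by 1.3 kcal/mol.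

The next quantity is the one that enters the rate constant: the work it takes to bring the reactant to the saddle point at constant temperature and pressure. Treating all modes as harmonic, you arrive at a barrier of 13.7 kcal/mol in free energy (harmonic, 1 atm) above the reactant at its lowest located minimum at ωB97M-V/def2-TZVP//B3LYP-D3(BJ)/def2-SVP in the gas phase. Going from electronic energy to free energy (harmonic, 1 atm) at B3LYP-D3(BJ)/def2-SVP in the gas phase moves the barrier, counted from the reactant at its lowest located minimum, by 0.4 kcal/mol, which counts as about the same.

What about the low modes? Handled after Grimme, they give a barrier of 13.5 kcal/mol in free energy (low modes after Grimme, 1 atm) above the reactant at its lowest located minimum at ωB97M-V/def2-TZVP//B3LYP-D3(BJ)/def2-SVP in the gas phase. Going from electronic energy to free energy (low modes after Grimme, 1 atm) at B3LYP-D3(BJ)/def2-SVP in the gas phase moves the barrier, counted from the reactant at its lowest located minimum, by 0.2 kcal/mol, which counts as about the same.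

There remains the standard state. In the harmonic treatment you find a barrier of 13.7 kcal/mol in free energy (harmonic, 1 M) above the reactant at its lowest located minimum at ωB97M-V/def2-TZVP//B3LYP-D3(BJ)/def2-SVP in the gas phase. With the low modes after Grimme, the same saddle point stands at a barrier of 13.5 kcal/mol in free energy (low modes after Grimme, 1 M) above the reactant at its lowest located minimum at ωB97M-V/def2-TZVP//B3LYP-D3(BJ)/def2-SVP in the gas phase.

Where does the step lead? The path has a reaction energy of -37.5 kcal/mol in electronic energy between the minima at the two ends of the path at B3LYP-D3(BJ)/def2-SVP in the gas phase. It also has a reaction energy of -48.8 kcal/mol in electronic energy between the minima at the two ends of the path at ωB97M-V/def2-TZVP//B3LYP-D3(BJ)/def2-SVP in the gas phase.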